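`C/[C:5](CC#N)=[S+:6]\[O-:2].C[C:9]#[C:8]Br>>C[C@@:5]1(CC#N)[S:6][O:2][C:9](C)=[C:8]1Br`

`C/[C:5](C1OCCO1)=[S+:6]\[O-:2].C[C:9]#[C:8]Br>>C[C@:5]1(C2OCCO2)[S:6][O:2][C:9](C)=[C:8]1Br`

Read from left to right, both reactions drawn here are of one class: each is a 1,3-dipolar cycloaddition of a sulfine (a thiocarbonyl oxide) to an alkyne.

The single change between the two structures sits on C5. The cyanomethyl member carries a cyanomethyl group there, a methylene bearing a cyano group. The 1,3-dioxolan-2-yl member carries a 1,3-dioxolan-2-yl group, a saturated five-membered ring with two oxygens, joined through the ring carbon between those oxygens. C5 gains a bond in the reaction, so the group stands directly on a reacting atom.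

In each sulfine, C5 also holds a methyl group and is doubly bonded to S6. S6 bears a positive charge and is singly bonded to O2, which bears a negative charge. The alkyne is common to both members: a propyne with bromine on C8, a methyl group on C9 and a triple bond between those two carbons.

Two bonds form, C5-C8 and O2-C9, and no bond breaks as drawn. C5-S6 drops to a single bond, and C8-C9 becomes a double bond. Each product is a neutral five-membered ring running C5, S6, O2, C9, C8. Bromine stays on C8 and the methyl group on C9, and C5 now carries its methyl group and the changed group alongside S6 and C8.

The numbers compared are electronic energies in the gas phase; each structure is the one optimised at B3LYP-D3(BJ)/def2-SVP, whatever the level of its energy; no lower barrier is named where the two lie within 1.0 kcal/mol; for either member a barrier is the height above the separated molecules. At M06-2X/def2-TZVP the barrier is 23.5 kcal/mol for the cyanomethyl member and 24.7 kcal/mol for the 1,3-dioxolan-2-yl member; the gap is 1.2 kcal/mol, and the lower barrier is the cyanomethyl member's. The cyanomethyl member comes to a barrier of 22.1 kcal/mol at ωB97M-V/def2-TZVP, the 1,3-dioxolan-2-yl member to one of 23.1 kcal/mol, a gap of 1.0 kcal/mol: too close to call. Between M06-2X/def2-TZVP and ωB97M-V/def2-TZVP the two barriers move by -1.4 kcal/mol (the cyanomethyl member) and -1.6 kcal/mol (the 1,3-dioxolan-2-yl member); with its sign, as the 1,3-dioxolan-2-yl member's barrier less the cyanomethyl member's, the gap reads +1.2 kcal/mol and then +1.0 kcal/mol: a move of 0.2 kcal/mol. Taking the counted pairs of the class together, 566 pairs of 461 reactions, 0.6 kcal/mol is the median size of a barrier's move and 0.2 kcal/mol that of a gap's; eight of ten gaps move by 0.5 kcal/mol or less; among the 259 pairs with a called gap at M06-2X/def2-TZVP the order is the same at ωB97M-V/def2-TZVP for 251, the other way round for none and too close to call for 8; this pair is one of those counted. Turning to a further pair of the class, take the gap at M06-2X/def2-TZVP as the estimate of the gap at ωB97M-V/def2-TZVP, usually to within 0.5 kcal/mol; a single barrier is another matter: its median move, 0.6 kcal/mol, is at least twice the gap's, 0.2 kcal/mol; the 0.5 kcal/mol comes from the spread of the gaps' moves and says nothing of the error of either level. Worked on this pair: a move of 0.2 kcal/mol, within the allowance of 0.5 kcal/mol; the pair's order, called at M06-2X/def2-TZVP, comes too close to call at ωB97M-V/def2-TZVP.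

How often such an estimate holds was counted on some computed cases of the class; for further cases it may hold less often.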